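`CC(=O)[N-:6]/[N+:1](C)=[N:7]/C(F)(F)F.FC(F)[C:8]#[CH:9]`

What does replacing the difluoromethyl group on C8 by chlorine do to the barrier and the transition state of this ring closure?

The reaction of the difluoromethyl member is drawn as `CC(=O)[N-:6]/[N+:1](C)=[N:7]/C(F)(F)F.FC(F)[C:8]#[CH:9]>>CC(=O)[N:6]1[N:1](C)[N:7](C(F)(F)F)[C:8](C(F)F)=[CH:9]1`. In the dipole, the acetyl group sits on N6, the methyl group on N1 and the trifluoromethyl group on N7. The two alkynes are `[CH:9]#[C:8]C(F)F` and `[CH:9]#[C:8]Cl`: each has hydrogen on C9 and the varied group on C8. Two bonds form, N7-C8 and N6-C9, and a five-membered ring closes. The change therefore stands directly on a carbon that receives a new bond, and that carbon is the partner of N7, which bears the trifluoromethyl group.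

The forecaster reasoned that the acetyl and trifluoromethyl groups would give the dipole low-lying frontier orbitals. The alkyne should then contribute mainly through its filled orbital. Chlorine should withdraw inductively yet push back through its lone pairs, and that should keep this orbital reasonably high. A difluoromethyl group should withdraw purely inductively and depress both alkyne orbitals. The forecaster pictured that group as a tetrahedral unit beside the trifluoromethyl group on N7, which would add distortion during formation of N7-C8. The forecaster concluded that the chloro member would have the lower barrier, and that the electronic difference between a halogen and a fluorinated alkyl group would be real but not dramatic.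

Unless something else is named, an energy here is an electronic energy at ωB97M-V/def2-TZVP on geometries from B3LYP-D3(BJ)/def2-SVP in the gas phase, and a barrier is counted from the separated molecules. Concerning the two barriers, the blind forecast that the chloro member would have the lower barrier does not hold: the barrier in electronic energy above the separated molecules at ωB97M-V/def2-TZVP//B3LYP-D3(BJ)/def2-SVP in the gas phase for the chloro member, 14.6 kcal/mol, is higher than that for the difluoromethyl member, 11.9 kcal/mol. The blind forecast of 2.0 kcal/mol for the gap by which the chloro member would lie below the other, both barriers taken in electronic energy above the separated molecules at ωB97M-V/def2-TZVP//B3LYP-D3(BJ)/def2-SVP in the gas phase, came out 4.7 kcal/mol too large. In the calculation, the barrier in electronic energy above the separated molecules at ωB97M-V/def2-TZVP//B3LYP-D3(BJ)/def2-SVP in the gas phase of the difluoromethyl member lies 2.7 kcal/mol below that of the chloro member.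

Attention now goes to N7-C8, the new bond at the carbon carrying the varied group, and then to N6-C9 at the end carrying hydrogen. The optimised structures show that N7-C8 at the transition state of the difluoromethyl member, 2.27 Å, is longer than N6-C9, 2.08 Å, and N7-C8 at the transition state of the chloro member, 2.28 Å, is longer than N6-C9, 2.11 Å. Progress along each bond is read from bond orders, and the bond orders are of Wiberg's kind, in the IAO basis, at B3LYP-D3(BJ)/def2-SVP. At the transition state of the difluoromethyl member, N6-C9 and N7-C8 are about equally far along, and at the transition state of the chloro member, N6-C9 and N7-C8 are about equally far along. The transition state is early in both members, and the two members are about the same in the N7-C8 distance, the mean share of their change in bond order that the two forming bonds have made and the synchronicity, all at the transition state.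

The step ends at the ring compounds `CC(=O)N1C=C(C(F)F)N(C(F)(F)F)N1C` and `CC(=O)N1C=C(Cl)N(C(F)(F)F)N1C`. For the energy of the whole step, the reaction energy in electronic energy between the separate, relaxed molecules of the two sides at ωB97M-V/def2-TZVP//B3LYP-D3(BJ)/def2-SVP in the gas phase for the chloro member, -69.4 kcal/mol, is higher than that for the difluoromethyl member, -73.7 kcal/mol. Finally, the barrier in electronic energy above the separated molecules at B3LYP-D3(BJ)/def2-SVP in the gas phase for the chloro member, 8.2 kcal/mol, is higher than that for the difluoromethyl member, 4.7 kcal/mol.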